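`CO[C:7]([CH:4]=[CH2:6])=[CH2:9].CC(=O)OC[CH:3]=[O:8]`

A methoxy group sits on C7 and an acetoxymethyl group sits on C3 in `CO[C:7]([CH:4]=[CH2:6])=[CH2:9].CC(=O)OC[CH:3]=[O:8]>>CO[C:7]1=[CH:4][CH2:6][O:8][C@@H:3](COC(C)=O)[CH2:9]1`. In the diene `[CH2:6]=[CH:4][C:7](=[CH2:9])OC`, C7 is double-bonded to the methylene end C9 and singly bonded to C4, which is double-bonded to the methylene end C6. In the heterodienophile `CC(=O)OC[CH:3]=[O:8]`, C3 is the aldehyde carbon, double-bonded to O8.

The step drawn here, read from left to right, is a hetero-Diels-Alder reaction of a diene with a heterodienophile.

Which bonds change in the drawing? Two bonds form, C9-C3 and C6-O8, and a six-membered ring closes in `CO[C:7]1=[CH:4][CH2:6][O:8][C@@H:3](COC(C)=O)[CH2:9]1`. C7-C4 rises to a double bond, while C9-C7, C4-C6 and C3-O8 each drop to a single bond.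

How high should the climb be? The forecaster reasoned that the methoxy group on the diene and the ester on the aldehyde would lower the barrier relative to an unactivated pair.

How much energy should the step release? The forecaster reasoned that turning two pi bonds into two sigma bonds would release energy. It thought that the new ring oxygen bond would only partly repay the strong carbonyl pi bond, so the release should be smaller than in an all-carbon case.

Now the climb itself. The setting, unless another is named: electronic energy, ωB97M-V/def2-TZVP//B3LYP-D3(BJ)/def2-SVP, the gas phase, with a barrier measured from the separated molecules. This step's numbers are for its exo transition state. The calculation arrives at a 23.0 kcal/mol barrier at ωB97M-V/def2-TZVP//B3LYP-D3(BJ)/def2-SVP in the gas phase, in electronic energy, above the separated molecules. The blind forecast of 24.0 kcal/mol for the barrier in electronic energy above the separated molecules at ωB97M-V/def2-TZVP//B3LYP-D3(BJ)/def2-SVP in the gas phase came out 1.0 kcal/mol too high, which counts as a hit.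

From where is that climb counted? The two partners can also meet in a complex, and the saddle point then stands at a 26.3 kcal/mol barrier at ωB97M-V/def2-TZVP//B3LYP-D3(BJ)/def2-SVP in the gas phase, in electronic energy, above the complex of the two partners. Counted from the complex of the two partners the barrier in electronic energy at B3LYP-D3(BJ)/def2-SVP in the gas phase is 6.0 kcal/mol higher than counted from the separated molecules. One caution: in a basis of this size each partner borrows the other's basis functions once the two are close, which lowers the complex and the transition state by a few kcal/mol against the separated molecules (basis-set superposition).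

What happens when the method changes on fixed structures? Keeping the structures of the saddle point and of the minima on both sides as B3LYP-D3(BJ)/def2-SVP gave them, the barrier in electronic energy above the separated molecules in the gas phase is 17.8 kcal/mol at B3LYP-D3(BJ)/def2-SVP, 20.6 kcal/mol at B3LYP-D3(BJ)/def2-TZVP, 15.7 kcal/mol at PBE0-D3(BJ)/def2-SVP, 17.5 kcal/mol at PBE0-D3(BJ)/def2-TZVP and 23.0 kcal/mol at ωB97M-V/def2-TZVP. Step by step, in electronic energy in the gas phase, the change from B3LYP-D3(BJ)/def2-SVP to B3LYP-D3(BJ)/def2-TZVP//B3LYP-D3(BJ)/def2-SVP raises the barrier, counted from the separated molecules, by 2.8 kcal/mol. Next, in electronic energy in the gas phase, the change from B3LYP-D3(BJ)/def2-SVP to PBE0-D3(BJ)/def2-SVP//B3LYP-D3(BJ)/def2-SVP lowers the barrier, counted from the separated molecules, by 2.1 kcal/mol. The remaining pair closes the comparison: in electronic energy in the gas phase, the change from B3LYP-D3(BJ)/def2-SVP to PBE0-D3(BJ)/def2-TZVP//B3LYP-D3(BJ)/def2-SVP moves the barrier, counted from the separated molecules, by 0.3 kcal/mol: the two values count as about the same.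

Does a continuum around the molecules move the barrier? At B3LYP-D3(BJ)/def2-SVP, in electronic energy, a conductor-like polarizable continuum model of acetonitrile in place of the gas phase moves the barrier, counted from the separated molecules, by 0.0 kcal/mol: the two values count as about the same. Likewise, at B3LYP-D3(BJ)/def2-SVP, in electronic energy, the SMD (solvation model based on density) continuum model of acetonitrile in place of the gas phase moves the barrier, counted from the separated molecules, by 0.0 kcal/mol: the two values count as about the same. With the other solvent, at B3LYP-D3(BJ)/def2-SVP, in electronic energy, a conductor-like polarizable continuum model of toluene in place of the gas phase moves the barrier, counted from the separated molecules, by 0.0 kcal/mol: the two values count as about the same. The companion model completes the set: at B3LYP-D3(BJ)/def2-SVP, in electronic energy, the SMD (solvation model based on density) continuum model of toluene in place of the gas phase moves the barrier, counted from the separated molecules, by 0.0 kcal/mol: the two values count as about the same.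

Where does the step lead? The path ends with a reaction energy of -21.2 kcal/mol at ωB97M-V/def2-TZVP//B3LYP-D3(BJ)/def2-SVP in the gas phase, in electronic energy, between the minima at the two ends of the path. The geometry's own method returns a reaction energy of -18.4 kcal/mol at B3LYP-D3(BJ)/def2-SVP in the gas phase, in electronic energy, between the minima at the two ends of the path. The step also has a reaction energy of -28.3 kcal/mol at ωB97M-V/def2-TZVP//B3LYP-D3(BJ)/def2-SVP in the gas phase, in electronic energy, between the separate, relaxed molecules of the two sides. The blind forecast of -25.0 kcal/mol for the reaction energy in electronic energy between the separate, relaxed molecules of the two sides at ωB97M-V/def2-TZVP//B3LYP-D3(BJ)/def2-SVP in the gas phase came out 3.3 kcal/mol too high.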